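`O=[C:4]([CH:8]=[N+:3]=[N-:7])[CH2:2]c1ccncc1`

Start with what hangs on what. The carbonyl carbon C4 carries its oxygen and two carbon neighbours. One neighbour is C8, a diazo carbon with one hydrogen and the nitrogen N3 on it, and N3 is bonded on to N7. N3 bears the formal plus charge and N7 the formal minus charge. The other neighbour is C2, a methylene carbon, and C2 carries a ring. That ring has six atoms, one of them nitrogen, and it is joined through the carbon para to that nitrogen. This is a diazo ketone, and the reaction as drawn is `O=[C:4]([CH:8]=[N+:3]=[N-:7])[CH2:2]c1ccncc1>>[N:7]#[N:3].O=[C:4]=[CH:8][CH2:2]c1ccncc1`.

Now compare the two sides of the arrow, atom by atom. On the left C2 is bonded to C4; on the right C2 is bonded to C8. The methylene group has changed carbons and taken the ring with it. C8 keeps its hydrogen, gives up N3 and picks up C2. C4 keeps its oxygen and ends up double-bonded to that oxygen and to C8. That unit is a ketene. N3 and N7 leave as a molecule of dinitrogen, and neither product bears a formal charge. C2-C8 forms. C2-C4 breaks, and C8-N3 breaks in the same step. C4-C8 rises to a double bond, and N3-N7 rises to a triple bond. The ring and its nitrogen stay as drawn on both sides. The whole change runs through one saddle point between the diazo ketone and the two products. How high is that saddle point?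

Each number in a solvent rests on single points at the gas-phase geometries, in electronic energy at B3LYP-D3(BJ)/def2-SVP, and is set against the gas phase; the barrier is counted from the minimum at the reactant end of the path; up to 0.5 kcal/mol counts as about the same. The calculation gives this rearrangement a barrier of 43.6 kcal/mol in the gas phase. For acetonitrile, the conductor-like model lowers the barrier by 0.8 kcal/mol; SMD lowers it by 0.2 kcal/mol: the second counts as about the same as in the gas phase. For toluene, the conductor-like model lowers the barrier by 0.5 kcal/mol; SMD raises it by 0.7 kcal/mol: the first counts as about the same as in the gas phase. In the conductor-like model the barrier comes out about the same in acetonitrile and in toluene: 0.3 kcal/mol apart. Charges are IAO charges. The labelled atoms are the methylene carbon C2, the carbonyl carbon C4, the diazo carbon C8 and the diazo nitrogens N3 and N7; at them C2-C8 forms, C2-C4 breaks, C8-N3 breaks, C4-C8 rises to a double bond and N3-N7 rises to a triple bond. Signs aside, the labelled atoms bear 0.32 e less charge at the transition state than at the reactant end of the path. Take 100 steps computed alike whose labelled atoms bear over 0.10 e less charge, signs aside, at the transition state: acetonitrile in the conductor-like model lowers the barrier in 31 of them, leaves it about the same in 36 and raises it in 33; this step is among the 31 with the lower barrier; in SMD acetonitrile leaves this step's barrier about the same. With the geometries unchanged, a better level, ωB97M-V/def2-TZVP, gives this step a gas-phase barrier of 34.0 kcal/mol.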